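`[CH2:6]=[CH:8][CH:1]=[CH2:3].C[N:7]=[O:2]`

Look at the drawn structures and ask what sits on the reacting atoms. Every member pairs a diene with the same nitroso molecule, `C[N:7]=[O:2]`, which carries a methyl group on N7 and nothing on O2. The diene is a chain of four carbons, C6, C8, C1 and C3. C6 is a bare methylene end, C8 and C1 bear hydrogen alone, and C3 is the position that varies. Take the hydrogen member, `[CH2:6]=[CH:8][CH:1]=[CH2:3].C[N:7]=[O:2]>>C[N:7]1[CH2:6][CH:8]=[CH:1][CH2:3][O:2]1`, with the diene `[CH2:6]=[CH:8][CH:1]=[CH2:3]`. What happens to the bonds? Two bonds form, C6-N7 and C3-O2, and the reacting atoms form a ring of six atoms at the transition state. N7-O2 drops to a single bond, C6-C8 and C1-C3 each drop to a single bond, and C8-C1 rises to a double bond. All eight members share this change.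

So what differs? Only the group on C3. The new bond from C6 to N7 has the same two ends in all eight members as drawn, a methylene carbon on one side and a nitrogen bearing methyl on the other. The new bond from C3 to O2 has the varied group right on one of its ends. You can sort the members by the atom that joins that group to C3. Fluoro, `[CH2:6]=[CH:8]/[CH:1]=[CH:3]/F`, and chloro, `[CH2:6]=[CH:8]/[CH:1]=[CH:3]/Cl`, put a halogen there. Acetoxy, `[CH2:6]=[CH:8]/[CH:1]=[CH:3]/OC(C)=O`, and methoxy, `[CH2:6]=[CH:8]/[CH:1]=[CH:3]/OC`, join through oxygen. Ethylthio, `[CH2:6]=[CH:8]/[CH:1]=[CH:3]/SCC`, joins through sulfur. Methyl, `[CH2:6]=[CH:8]/[CH:1]=[CH:3]/C`, and cyclopropyl, `[CH2:6]=[CH:8]/[CH:1]=[CH:3]/C1CC1`, join through carbon. The hydrogen member has no group at all, and its C3 is a second methylene end.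

Three things are open, then. How high is the barrier in each member? What charge does C3 carry at the transition state? How long are the two new bonds there? And does either of these last two go along with the barrier?

One thing to fix ahead of the numbers: unless something else is named, an energy here is an electronic energy at ωB97M-V/def2-TZVP on geometries from B3LYP-D3(BJ)/def2-SVP in the gas phase, and a barrier is counted from the separated molecules. Each member's transition state is the exo one; the endo paths are not compared here. Set the fluoro and acetoxy members side by side, and the barrier in electronic energy above the separated molecules at ωB97M-V/def2-TZVP//B3LYP-D3(BJ)/def2-SVP in the gas phase for the acetoxy member, 18.2 kcal/mol, is lower than that for the fluoro member, 20.8 kcal/mol. Now a pair with carbon and oxygen on C3: the barrier in electronic energy above the separated molecules at ωB97M-V/def2-TZVP//B3LYP-D3(BJ)/def2-SVP in the gas phase for the methyl member, 20.3 kcal/mol, and that for the methoxy member, 19.7 kcal/mol, are about the same. Another pair brings the chloro and hydrogen members: the barrier in electronic energy above the separated molecules at ωB97M-V/def2-TZVP//B3LYP-D3(BJ)/def2-SVP in the gas phase for the chloro member, 21.4 kcal/mol, and that for the hydrogen member, 21.9 kcal/mol, are about the same. That makes six, and two members remain. The calculation finds a barrier for the ethylthio member of 18.9 kcal/mol in electronic energy above the separated molecules at ωB97M-V/def2-TZVP//B3LYP-D3(BJ)/def2-SVP in the gas phase. Beside it stands a barrier for the cyclopropyl member of 19.9 kcal/mol in electronic energy above the separated molecules at ωB97M-V/def2-TZVP//B3LYP-D3(BJ)/def2-SVP in the gas phase. The eight values span a range of 3.7 kcal/mol between the lowest and the highest value of the barrier in electronic energy above the separated molecules at ωB97M-V/def2-TZVP//B3LYP-D3(BJ)/def2-SVP in the gas phase in the series.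

Now look inside the transition state. As you read the charges and the progress of the bonds, note that the bond orders are of Wiberg's kind, in the IAO basis and the charges are IAO charges, at B3LYP-D3(BJ)/def2-SVP. How far has the reaction come at that point? The transition state is early in all eight members.

Begin with C3, the atom that bears the varied group. With a halogen there, the optimised structures have a charge of 0.21 e on C3 at the transition state of the fluoro member and a charge of -0.12 e on C3 at the transition state of the chloro member. With oxygen on C3, you meet a charge of 0.11 e on C3 at the transition state of the acetoxy member and a charge of 0.13 e on C3 at the transition state of the methoxy member. With sulfur, there is a charge of -0.21 e on C3 at the transition state of the ethylthio member. The remaining three are a charge of -0.05 e on C3 at the transition state of the methyl member, a charge of -0.06 e on C3 at the transition state of the cyclopropyl member and a charge of -0.24 e on C3 at the transition state of the hydrogen member. Does the charge on C3 go along with the barrier here?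

Among the eight members, in twelve of the seventeen pairs that differ in both, the lower barrier in electronic energy above the separated molecules at ωB97M-V/def2-TZVP//B3LYP-D3(BJ)/def2-SVP in the gas phase goes with the more positive charge on C3 at the transition state, in the other five with the more negative: the two do not go one way together; in one further pair the barrier differs though that charge does not.

Now the two new bonds at that same saddle point. How long are they? The halogen dienes give 1.97 Å for C6-N7 and 2.24 Å for C3-O2 at the transition state of the fluoro member and 1.92 Å for C6-N7 and 2.33 Å for C3-O2 at the transition state of the chloro member. The dienes joined through oxygen give 1.98 Å for C6-N7 and 2.20 Å for C3-O2 at the transition state of the acetoxy member and 1.95 Å for C6-N7 and 2.26 Å for C3-O2 at the transition state of the methoxy member. For sulfur and carbon on C3, the computed structures have 1.94 Å for C6-N7 and 2.33 Å for C3-O2 at the transition state of the ethylthio member, 1.97 Å for C6-N7 and 2.21 Å for C3-O2 at the transition state of the methyl member and 1.94 Å for C6-N7 and 2.29 Å for C3-O2 at the transition state of the cyclopropyl member. With hydrogen on C3, you find 1.93 Å for C6-N7 and 2.29 Å for C3-O2 at the transition state of the hydrogen member. Which of the two bonds has come further? Take three members from different groups. C6-N7 is further along than C3-O2 at the transition state of the ethylthio member. Next, at the transition state of the acetoxy member, C3-O2 is less advanced than C6-N7. And at the transition state of the hydrogen member, C6-N7 is further along than C3-O2. Does the C3-O2 distance go along with the barrier?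

Among the eight members, in ten of the thirteen pairs that differ in both, the lower barrier in electronic energy above the separated molecules at ωB97M-V/def2-TZVP//B3LYP-D3(BJ)/def2-SVP in the gas phase goes with the shorter C3-O2 distance at the transition state, in the other three with the longer; in five further pairs the barrier differs though that distance does not.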